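What happens to the barrier of the addition `[Cl:7][C:4][Cl:2].CC(C)(c1cccc(C(F)(F)F)c1)[C:8]#[CH:9]>>CC(C)(c1cccc(C(F)(F)F)c1)[C:8]1=[CH:9][C@@:4]1([Cl:7])[Cl:2]` when the alkyne `C#CC(C)(C)c1cccc(C(F)(F)F)c1` is exchanged for `C#CC(C)(C)C(F)(F)F`?

Start with the structures as drawn. The carbene carbon C4 carries two chlorine atoms and no other group. The alkyne has a hydrogen on its terminal carbon C9, and its inner carbon C8 is bonded to a quaternary carbon with two methyl groups. C4-C9 and C4-C8 form, so a three-membered ring closes. The exchanged group stands on the quaternary carbon, one atom away from C8 and on no reacting atom. In one member this group is a 3-(trifluoromethyl)phenyl ring, and in the other it is a trifluoromethyl group bonded directly.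

From the structures one would expect an electrophilic carbene to respond to the electron density that the triple bond offers. The forecaster reasoned that a directly attached trifluoromethyl group would withdraw density through one saturated carbon and make the triple bond a poorer partner. It expected the aryl ring to be a weaker inductive acceptor at the quaternary carbon, with its own trifluoromethyl group too distant to act strongly. The forecaster concluded that the 3-(trifluoromethyl)phenyl member should have the lower barrier. The forecaster reasoned that the substituent is one bond removed from C8 and unconjugated with it, and it expected that to keep the gap between the members limited.

Unless something else is named, an energy here is an electronic energy at ωB97M-V/def2-TZVP on geometries from B3LYP-D3(BJ)/def2-SVP in the gas phase, and a barrier is counted from the separated molecules. On the direction of the effect, the blind forecast that the 3-(trifluoromethyl)phenyl member would have the lower barrier holds: the barrier in electronic energy above the separated molecules at ωB97M-V/def2-TZVP//B3LYP-D3(BJ)/def2-SVP in the gas phase for the 3-(trifluoromethyl)phenyl member, 2.0 kcal/mol, is lower than that for the trifluoromethyl member, 3.1 kcal/mol. The blind forecast of 1.8 kcal/mol for the gap by which the 3-(trifluoromethyl)phenyl member would lie below the other, both barriers taken in electronic energy above the separated molecules at ωB97M-V/def2-TZVP//B3LYP-D3(BJ)/def2-SVP in the gas phase, came out 0.7 kcal/mol too large, which counts as a hit. Set side by side in the calculation, the barrier in electronic energy above the separated molecules at ωB97M-V/def2-TZVP//B3LYP-D3(BJ)/def2-SVP in the gas phase of the 3-(trifluoromethyl)phenyl member lies 1.1 kcal/mol below that of the trifluoromethyl member.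

The next question concerns the two transition states. Bond orders are Wiberg bond orders in the IAO basis, at B3LYP-D3(BJ)/def2-SVP. As to where each saddle point stands on its path, the transition state is early in both members.

Now the new bonds, one at a time. The exchanged group stands on the carbon bonded to C8. The bond to ask about next is C4-C8, then C4-C9 at the terminal carbon, and then how evenly the two change. The two members are about the same in the mean share of their change in bond order that the two forming bonds have made, the share of its change in bond order that C4-C9 has made, the share of its change in bond order that C4-C8 has made and the synchronicity, all at the transition state.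

The step ends in a dichlorocyclopropene, `CC(C)(C1=CC1(Cl)Cl)c1cccc(C(F)(F)F)c1` in one member and `CC(C)(C1=CC1(Cl)Cl)C(F)(F)F` in the other. For this end of the path, the reaction energy in electronic energy between the separate, relaxed molecules of the two sides at ωB97M-V/def2-TZVP//B3LYP-D3(BJ)/def2-SVP in the gas phase for the trifluoromethyl member, -68.4 kcal/mol, and that for the 3-(trifluoromethyl)phenyl member, -68.0 kcal/mol, are about the same.

A final comparison sets the two members side by side once more, and here the barrier in electronic energy above the separated molecules at B3LYP-D3(BJ)/def2-SVP in the gas phase for the 3-(trifluoromethyl)phenyl member, -3.5 kcal/mol, is lower than that for the trifluoromethyl member, -1.9 kcal/mol.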